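Which groups sit on or next to the reacting atoms in `O=c1o[cH:9][cH:1][cH:6][cH:3]1.Brc1ccc([CH:7]=[CH2:8])cc1>>O=C1O[C@H:9]2[CH:1]=[CH:6][C@@H:3]1[CH2:8][C@@H:7]2c1ccc(Br)cc1`? In the pyrone ring, C9 carries the ring oxygen and one hydrogen, and C3 carries one hydrogen and stands next to the carbonyl carbon of the ester group. C1 and C6 lie between them, each with one hydrogen. On the alkene, C7 carries one hydrogen and a phenyl ring with bromine para to the attachment, and C8 is a methylene end.

As drawn, from left to right, this step is a Diels-Alder reaction of a 2-pyrone with an alkene.

Which bonds of the two molecules take part? Written with alternating bonds, the pyrone ring has double bonds at C1-C9 and C3-C6, with the single bond C6-C1 linking them. The alkene brings its double bond C8-C7.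

Which new bonds join the molecules? Two bonds form. C3-C8 forms between the carbon next to the carbonyl and the methylene end, and C9-C7 forms between the oxygen-bearing carbon and the carbon that carries the bromophenyl group.

What becomes of the old bonds? C1-C9 drops to a single bond, as do C3-C6 and C8-C7, and C6-C1 rises to a double bond. Nothing breaks as drawn: the ring oxygen keeps its bonds to C9 and to the carbonyl carbon.

What is new in the product? A ring of carbon atoms now runs through C3, C8, C7, C9, C1 and C6, and the ester group spans C9 and C3 as a bridge. That new carbocycle has six members. C9, C3 and C7 are drawn as stereocentres, each with one hydrogen, and C8 is a methylene group in the ring.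

Both barriers are electronic energies in the gas phase, counted from the separated molecules, on geometries from B3LYP-D3(BJ)/def2-SVP. 26.1 kcal/mol at B3LYP/def2-SVP, 14.6 kcal/mol at B3LYP-D3(BJ)/def2-SVP: this step's barrier moves by -11.5 kcal/mol between the two. Eight of ten of the 31 steps of its class computed alike show a move between -13.8 kcal/mol and -11.2 kcal/mol, with a median of -12.5 kcal/mol: this step lies inside that span. The barrier at B3LYP/def2-SVP with the class's median added came within 1.3 kcal/mol of the barrier at B3LYP-D3(BJ)/def2-SVP in eight of ten or more of these steps: allow for as much on a next step of the class. On this step itself 26.1 kcal/mol with the median added gives 13.6 kcal/mol, 1.0 kcal/mol from the 14.6 kcal/mol at B3LYP-D3(BJ)/def2-SVP: within that allowance.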